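Read the bonds that have to be made and broken by their labels, straight off `C[CH:5]=[O:6].C[C:9]1([CH3:3])O[CH2:7]1>>C[CH:5]([OH:6])[CH2:7]O[C:9](C)=[CH2:3]`. This step is classed by the bonds that change in it: a carbon-carbon bond forms, a hydrogen-oxygen bond forms, a carbon-carbon bond breaks, a carbon-hydrogen bond breaks, a carbon-carbon single bond becomes a double bond and a carbon-oxygen double bond becomes a single bond; the other members are steps that start from two molecules, taken from a public data set and computed anew, that share this pattern. For the class it counts which bonds change and which of them share an atom, nothing else in the molecules; no member has more than 10 non-hydrogen atoms. What are the two molecules, then? On one side you have acetaldehyde: C5 is the carbonyl carbon, bearing a methyl group and a hydrogen, and O6 is its oxygen. On the other you have an epoxide, a three-membered ring of C9, C7 and one oxygen. C7 is the methylene carbon of that ring. C9 bears two methyl groups, and one of them is C3, which carries the hydrogen H3 that moves in this step. What happens to the epoxide? C9-C7 breaks, and the ring opens. C7-C5 forms, joining the opened chain to the carbonyl carbon. C3-H3 breaks and H3-O6 forms, carrying H3 from C3 over to O6. C5-O6 drops to a single bond, and C9-C3 rises to a double bond. Where do the reacting atoms stand at the saddle point? C5, O6, H3, C3, C9 and C7 form a ring of six atoms. What is new in the product? You get a secondary alcohol at C5 and an enol ether, in which the former ring oxygen links C7 to C9, and C9 has its double bond to the terminal carbon C3. Geometries from B3LYP-D3(BJ)/def2-SVP; on them electronic energies in the gas phase, barriers from the separated molecules. This step's barrier is 58.5 kcal/mol at B3LYP/def2-SVP and 52.5 kcal/mol at B3LYP-D3(BJ)/def2-SVP: it moves by -6.0 kcal/mol. For that change the class's median is -7.3 kcal/mol over 48 steps computed alike; eight of ten lie between -8.4 kcal/mol and -6.2 kcal/mol; this step lies over the upper end of that span. With the median of the class added, the barrier at B3LYP/def2-SVP met the one at B3LYP-D3(BJ)/def2-SVP within 1.1 kcal/mol in eight of ten or more of the counted steps; the same sum and allowance serve for a next step computed alike. 6.0 kcal/mol is this step's miss with nothing added, 1.3 kcal/mol its miss with the median added (58.5 kcal/mol gives 51.2 kcal/mol, against 52.5 kcal/mol at B3LYP-D3(BJ)/def2-SVP); the second is outside the allowance. The 48 steps counted include this step.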